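Faced with `c1(cccc(c1)-c1oc(cc1)/C=N/[N:2]1C(=O)N(C)C([CH2:9]1)=O)Cl.c1cccc2C([N:3]([O:6])C(c12)=O)=O>>Clc1cc(ccc1)-c1oc(cc1)/C=N/[N:2]1C(N(C(=O)[CH:9]1)C)=O.[OH:6][N:3]1C(=O)c2c(C1=O)cccc2`, the forecaster thought of the electrophilic oxygen radical of the phthalimide oxyl pulling H9 off C9 of the substrate. As drawn, the step is a hydrogen atom transfer to the phthalimide N-oxyl radical. The forecaster was given the structures, the bonds that change, the method and the questions, and no number. In the drawing, C9-H9 breaks and H9-O6 forms.

What has to be known here? What is the barrier, and how long are these bonds at the transition state? The forecaster reasoned that C9 was a favourable site. It pictured the ring carbonyl as an acceptor and N2 as a lone-pair donor on either side of C9. It expected C9-H9 to be weaker than an ordinary carbon-hydrogen bond and a little weaker than H9-O6.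

How much help should the polar character of the partners give? The forecaster judged the oxyl strongly electrophilic and C9 somewhat electron-poor. It concluded that polar assistance would be only moderate. It expected abstractions of this type to retain an intrinsic barrier. It also expected stacking and dipolar contacts between the partners to add a little to the barrier.

And the geometry at the transition state? The forecaster reasoned that a nearly thermoneutral transfer would put H9 near the centre in bond order. It argued that an oxygen-hydrogen bond was intrinsically shorter than a carbon-hydrogen bond. It expected H9-O6 to be the shorter of the two at the transition state.

On what scale do the numbers stand? Values are gas-phase electronic energy, counted from the complex of the two partners. The neural network potential OrbMol v2 gave the structures and energies. The potential approximates ωB97M-V with def2-TZVPD. Every electronic energy includes a correction from a small network trained on like steps at the potential's target DFT level.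

What is the length of the bond that breaks, in the reactant? The computation yields a C9-H9 length of 1.09 Å at the start of the path. The saddle point shows C9-H9 of length 1.33 Å. The guess of 1.29 Å for C9-H9 is 0.04 Å shorter than the calculated value.

What length does the product give the new bond? The product has H9-O6 measuring 0.97 Å at the product end of the path. For the same bond, the saddle point has H9-O6 at 1.21 Å at the saddle point. On this bond, the forecast of 1.21 Å for H9-O6 is exactly the calculated value.

Do bonds beside the transferring atom take part as well? The three structures give C9-N2 as a C9-N2 distance of 1.45 Å at the reactant end of the path, a C9-N2 distance of 1.40 Å at the saddle and a C9-N2 distance of 1.36 Å at the path's end. On the oxyl side, N3-O6 appears as an N3-O6 distance of 1.25 Å at the reactant end of the path, an N3-O6 distance of 1.32 Å at the saddle point and an N3-O6 distance of 1.37 Å at the product end of the path.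

What separates the two sides in energy? The computed step has a 7.3 kcal/mol reaction energy, from start to end of the path, where the products remain together as one complex. At this level, and between these complexes, the step is more uphill than the forecaster's nearly thermoneutral transfer, and the guess that C9-H9 is a little weaker than H9-O6 is not borne out.

One question remains: how high does the saddle point stand? The step has a barrier that comes to 24.0 kcal/mol, and the blind guess of 13.0 kcal/mol for the barrier lies 11.0 kcal/mol under the calculated value. The start is one located arrangement of the partners, in one conformer, which need not be the lowest. The electronic energies hold no zero-point energy, while a hydrogen moves in this step.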